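`[CH:6]#[N+:2][O-:3].O=C1CCC[C:5](Cl)=[CH:1]1>>O=C1CCC[C@@:5]2(Cl)[O:3][N:2]=[CH:6][C@@H:1]12`

`Br[C:6]#[N+:2][O-:3].O=C1CCC[C:5](Cl)=[CH:1]1>>O=C1CCC[C@@:5]2(Cl)[O:3][N:2]=[C:6](Br)[C@@H:1]12`

As drawn, from left to right, either reaction is a 1,3-dipolar cycloaddition of a nitrile oxide to an alkene.

What stays the same in the hydrogen member and the bromo member is the alkene partner, the reacting atoms and the bond changes. The alkene partner is a cyclohexenone, a six-membered ring ketone with a carbon-carbon double bond C1-C5: C1 bears a hydrogen atom and is bonded to the carbonyl carbon, and C5 bears a chlorine atom. The other partner is a nitrile oxide, the chain C6, N2, O3, drawn with a triple bond C6-N2, a positive formal charge on N2 and a negative formal charge on O3. In both reactions two bonds form, C6-C1 and O3-C5, and no bond breaks as drawn. C6-N2 drops to a double bond and C1-C5 drops to a single bond. The one group that differs is the group on C6: a hydrogen atom in the hydrogen member, a bromine atom in the bromo member. C6 is itself a reacting atom, the carbon that gains the new bond to C1. The products are bicyclic: a new five-membered ring of C1, C5, O3, N2 and C6 shares C1-C5 with the six-membered ketone ring, chlorine stays on C5, and the group on C6 stays in place beside the double bond to N2.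

Both media are asked on one set of geometries, optimised in the gas phase; for either member a barrier is the height above the separated molecules; a gap is called only where it is larger than 1.0 kcal/mol; electronic energy and the level B3LYP-D3(BJ)/def2-SVP hold for every barrier here.

In the gas phase the barrier is 9.5 kcal/mol for the hydrogen member and 7.3 kcal/mol for the bromo member; the bromo member's is the lower by 2.2 kcal/mol.

The hydrogen member's barrier stands at 10.7 kcal/mol and the bromo member's at 8.5 kcal/mol in a conductor-like polarizable continuum model of toluene; the bromo member's is the lower by 2.2 kcal/mol.

The change from the gas phase to the conductor-like model of toluene moves the hydrogen member's barrier by +1.2 kcal/mol and the bromo member's by +1.2 kcal/mol: taken as the bromo member's barrier less the hydrogen member's, the gap is -2.2 kcal/mol before the change and after, no move to the tenth.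

Taking the counted pairs of the class together, 781 pairs of 884 reactions, by size, the median move is 0.9 kcal/mol for a barrier and 0.2 kcal/mol for a gap, and eight gaps of ten move by 0.4 kcal/mol or less; of the 445 pairs whose gap is called in the gas phase, the order is kept in the conductor-like model of toluene by 420, turned round by none and too close to call for 25; the count holds this pair too.

When a further pair of the class is taken up, the gap in the gas phase stands for the gap in the conductor-like model of toluene, give or take 0.4 kcal/mol in eight cases of ten; a barrier by itself moves by 0.9 kcal/mol in the median, at least twice as far as a gap (0.2 kcal/mol); the 0.4 kcal/mol comes from the spread of the gaps' moves and holds nothing of the error of the continuum model.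

The gap of this pair moves by 0.0 kcal/mol, which lies within the 0.4 kcal/mol of eight in ten; the order of the two holds, with the bromo member the lower in the gas phase as in the conductor-like model of toluene.

How often such an estimate holds was counted on some computed cases of the class; for further cases it may hold less often.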